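`C1c2c(cccc2)[CH2:2][N:4]([C:5](=[O:3])[c:6]2ccc(c[cH:1]2)Cn2c([nH]c3c(scc3)c2=O)=S)[CH2:7]1`

Start with what stays the same: on both sides of the step every atom keeps its partners, the thienopyrimidine unit hangs by its methylene link from the para position of the benzene ring, and that ring carries the carbonyl group C5-O3. The six-membered ring around N4 also stays fused to its own benzene ring.

`C1c2c(cccc2)[CH2:2][N:4]([C:5](=[O:3])[c:6]2ccc(c[cH:1]2)Cn2c([nH]c3c(scc3)c2=O)=S)[CH2:7]1`

Which bond moves? It is the one from the carbonyl carbon C5 to the ring nitrogen N4, that is, C5-N4. The motion is a rotation around the bond from carbon to nitrogen in a tertiary amide. Who supplies the numbers? The source of the energies and coordinates is the neural network potential OrbMol v2.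

The forecaster had the drawing, the type of step and a note on the start, and no number. It reasoned that the nitrogen lone pair donated into the carbonyl, that turning the bond broke this donation, and that the barrier was therefore the lost resonance, offset by any ground-state strain released. The aryl ring on C5 competed for the carbonyl and, twisted out of the amide plane, crowded the nitrogen substituent beside it, which placed the barrier below that of a simple aliphatic amide. The thienopyrimidine unit, it judged, was too far away to matter, barring a small gas-phase contact. C2 and C7 were both methylene groups of similar size, so it took the start and end to be almost equal in energy, and it saw no strain on the nitrogen from the six-membered ring. At the saddle it pictured the nitrogen going pyramidal, with its lone pair in the carbonyl plane and the axis stretched almost to a plain single bond. With no polar stabilisation of the start in the gas phase, it then committed to a figure for the barrier.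

How far up does the path go? Gas-phase electronic energy is meant, measured from the starting form. The path crests at a saddle point 13.9 kcal/mol above the start. The path began from one starting conformer. The end minus the start comes to -0.7 kcal/mol, and the two count as level. The forecast of 14.8 kcal/mol for the barrier was 0.9 kcal/mol too high. OrbMol v2 mimics ωB97M-V in def2-TZVPD.

What do the two methylene groups on N4 do? C7 and C2 trade places: C7 is on the side of O3 before the turn, C2 after the turn. The dihedral angle O3-C5-N4-C7 is about 10° before the turn, 65° at the saddle point and about 165° after the turn. At the transition state the torsion O3-C5-N4-C2 comes to -63°; it is about -170° before the turn and about -5° after the turn. At the transition state both groups on N4 lean toward O3, one on each face of the carbonyl plane.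

And the bond that turns? C5-N4 goes from 1.36 Å before the turn to 1.44 Å at the saddle and to 1.36 Å after the turn. The guess for the axis at the saddle point, 1.45 Å, turned out 0.01 Å too long. The sum of the three bond angles at N4 is 360° before the turn, about 335° in the transition state and 359° after the turn. C5-O3 goes from 1.22 Å through 1.21 Å at the transition state to 1.22 Å. C5-C6 measures 1.49 Å at the saddle, against 1.50 Å before the turn and 1.50 Å after the turn.

What does the benzene ring on C5 do? C5-C6 turns as well on the way. At the saddle point the twist about C5-C6 (zero when flat) comes to about 0°; it is about 55° before the turn and about 50° after the turn. Just one of the two paths over the top was computed.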